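`[F:5][C:6][F:8].CC(C)(c1cccc(F)c1)[C:4]#[CH:3]>>CC(C)(c1cccc(F)c1)[C:4]1=[CH:3][C@@:6]1([F:5])[F:8]`

`[F:5][C:6][F:8].CC(=O)C(C)(C)[C:4]#[CH:3]>>CC(=O)C(C)(C)[C:4]1=[CH:3][C@@:6]1([F:5])[F:8]`

The two reactions drawn here belong to one class: read from left to right, each is an addition of a singlet carbene to an alkyne (a cyclopropene forms).

Same in both: the carbene partner is difluorocarbene, one carbon, C6, carrying two fluorines, F5 and F8. The alkyne end is also the same, a terminal triple bond C3-C4 with its hydrogen on C3. C4 is attached to a quaternary carbon that bears two methyl groups.

Bond changes, the same for both members: C6 attaches to both alkyne carbons, so two bonds form, C6-C3 and C6-C4. No bond breaks as drawn. C3-C4 is drawn triple in the alkyne and double in the product.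

The one group that differs is the third substituent on the quaternary carbon. In the 3-fluorophenyl member it is an aromatic ring, attached through a ring carbon, with a fluorine at the meta position. In the acetyl member it is a carbonyl group, its carbon attached to the quaternary carbon and bearing a methyl group and a doubly bonded oxygen. Position of this group: it sits on neither C3 nor C4, nor on C6. The quaternary carbon lies between it and C4, which puts it one atom further off than a neighbour of the reacting atoms.

Products: each is a difluorocyclopropene, a three-membered carbon ring with one double bond. The ring atoms are C3, C4 and C6, with F5 and F8 both on C6, the hydrogen on C3, and the quaternary carbon, with its changed group, on C4.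

The two barriers have the same kind of zero: the separated molecules; no lower barrier is named where the two lie within 1.0 kcal/mol; every barrier below is an electronic energy in the gas phase; each structure is the one optimised at B3LYP-D3(BJ)/def2-SVP, whatever the level of its energy.

At B3LYP/def2-SVP one finds a barrier of 10.1 kcal/mol for the 3-fluorophenyl member and of 8.4 kcal/mol for the acetyl member: the acetyl member has the lower barrier, by 1.7 kcal/mol.

The 3-fluorophenyl member's barrier stands at 5.7 kcal/mol and the acetyl member's at 3.7 kcal/mol at B3LYP-D3(BJ)/def2-SVP; the acetyl member's is the lower by 2.0 kcal/mol.

Set against B3LYP/def2-SVP, B3LYP-D3(BJ)/def2-SVP moves the 3-fluorophenyl member's barrier by -4.4 kcal/mol and the acetyl member's by -4.7 kcal/mol; the gap, the acetyl member's barrier less the 3-fluorophenyl member's, goes from -1.7 kcal/mol to -2.0 kcal/mol: a move of 0.3 kcal/mol.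

With 44 pairs of 32 reactions of this class counted, a gap moves by 0.5 kcal/mol in the median where a barrier moves by 4.4 kcal/mol (sizes alone), and by 0.8 kcal/mol or less in eight pairs of ten; of the 12 pairs whose gap is called at B3LYP/def2-SVP, the order at B3LYP-D3(BJ)/def2-SVP is the same in 10, the reverse in none and too close to call in 2; the count takes in this pair too.

For a further pair of this class, the gap at B3LYP/def2-SVP carries over to B3LYP-D3(BJ)/def2-SVP as it is, within 0.8 kcal/mol in eight cases of ten; a single barrier is another matter: its median move, 4.4 kcal/mol, is at least twice the gap's, 0.5 kcal/mol; what is counted is what the change of level does to a pair's gap, not the error of either level.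

This pair's gap moves by 0.3 kcal/mol, within the allowance of 0.8 kcal/mol; the pair's order holds: the acetyl member has the lower barrier at B3LYP/def2-SVP and at B3LYP-D3(BJ)/def2-SVP.

How often such an estimate holds was counted on some computed cases of the class; for further cases it may hold less often.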